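Which bonds have to be made and broken in `FC(F)/[CH:4]=[CH:1]/[CH:5]=[CH:3]/CCCC[CH:9]=[CH2:8]>>FC(F)[C@H:4]1[CH2:8][C@H:9]2CCCC[C@H:3]2[CH:5]=[CH:1]1`, and how high is the barrier of this step?

The step drawn here, read from left to right, is an intramolecular Diels-Alder reaction.

Two bonds have to be made: C3-C9 and C4-C8. Each is a new carbon-carbon bond between atoms that are unconnected by any direct bond in the reactant. Nothing has to break outright; the other changes are changes of bond order among atoms already bonded. C3-C5 drops to a single bond, C1-C4 drops to a single bond, and C9-C8 drops to a single bond. C5-C1 rises to a double bond.

Now read the reactant, which is one open chain. C4 is doubly bonded to C1, C1 is singly bonded to C5, and C5 is doubly bonded to C3: this is the conjugated diene, with C4 and C3 as its two ends. C1 and C5, its inner carbons, each bear one hydrogen. C4 bears one hydrogen and a difluoromethyl group. C3 bears one hydrogen and a tether of four methylene groups. The other end of that tether is attached to C9, the inner carbon of a terminal alkene. C9 bears one hydrogen, and C8 is the methylene end of the alkene, with two hydrogens.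

The new bond C3-C9 closes a six-membered ring made of those two carbons and the four methylene groups of the tether. The new bond C4-C8 closes another six-membered ring, made of C4, C8, C9, C3, C5 and C1. The product is a fused bicycle whose two rings share C3-C9, with its double bond at C5-C1 and the difluoromethyl group on C4.

Electronic energies in the gas phase, barriers from the reactant at its lowest located minimum; both levels on geometries from B3LYP-D3(BJ)/def2-SVP.

This step's barrier reads 18.0 kcal/mol at B3LYP-D3(BJ)/def2-SVP and 23.5 kcal/mol at B3LYP-D3(BJ)/def2-TZVP, a move by +5.5 kcal/mol.

Of its class 329 steps are computed alike: for them that move has a median of +2.9 kcal/mol, and eight of ten lie between +1.6 kcal/mol and +4.2 kcal/mol: this step lies over the upper end of that span.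

The barrier at B3LYP-D3(BJ)/def2-SVP with the class's median added came within 1.3 kcal/mol of the barrier at B3LYP-D3(BJ)/def2-TZVP in eight of ten or more of these steps: allow for as much on a next step of the class.

For this step the sum is 20.9 kcal/mol and the barrier at B3LYP-D3(BJ)/def2-TZVP 23.5 kcal/mol: 2.6 kcal/mol apart, outside the allowance.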